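Notes to self, the methoxymethyl member and then the cyanomethyl member:

`COC[C:7]1=[CH:4][CH2:8][N:6]=[N:3][C@H:9]1c1ccccc1>>COC/[C:7]([CH:4]=[CH2:8])=[CH:9]\c1ccccc1.[N:6]#[N:3]`

`N#CC[C:7]1=[CH:4][CH2:8][N:6]=[N:3][C@H:9]1c1ccccc1>>N#CC/[C:7]([CH:4]=[CH2:8])=[CH:9]\c1ccccc1.[N:6]#[N:3]`

The pair shown is made of two reactions of a single class: from left to right as drawn, a retro-Diels-Alder loss of dinitrogen from a 3,6-dihydropyridazine to a diene each time.

Same in both members: the left-hand side is one molecule, a six-membered ring holding two neighbouring nitrogens and a phenyl group on one ring carbon; the right-hand side is two molecules, dinitrogen and an open-chain diene. Going round the ring: C7, C4, C8, N6, N3, C9, then back to C7. C7 and C4 share the ring's carbon-carbon double bond, N3 and N6 share the nitrogen-nitrogen double bond, C8 is the ring methylene, and C9 carries the phenyl group and one hydrogen.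

Two bonds break, C8-N6 and C9-N3, so the ring is gone and N3 and N6 leave as dinitrogen. N3-N6 rises to a triple bond, C8-C4 rises to a double bond, C7-C9 rises to a double bond, and C4-C7 drops to a single bond. The diene reads C8, C4, C7, C9, with C8 as its methylene end.

The one change: a methoxymethyl group on C7 in the methoxymethyl member, a cyanomethyl group on C7 in the cyanomethyl member. On the left, C7 is a ring carbon next to C9, which loses N3. On the right, C7 is an inner carbon of the diene. So the group stands on an atom whose bonds change, on both sides, while neither bond that breaks touches C7. The group's own methylene is what binds to C7; the methoxy oxygen or the cyano carbon stands one atom further off.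

Which member has the lower, that is the more negative, reaction energy is said only for differences above 1.0 kcal/mol; the structures of reactants and products were optimised once, at B3LYP-D3(BJ)/def2-SVP, and both levels use them; right-hand side less left-hand side, taken between the separate, relaxed molecules of the two sides: that is either member's reaction energy; gas phase and electronic energy are common to the four reaction energies.

At M06-2X/def2-TZVP the reaction energy of the methoxymethyl member is -38.8 kcal/mol and that of the cyanomethyl member -39.7 kcal/mol; with a difference of 0.9 kcal/mol no lower member is named.

At ωB97M-V/def2-TZVP the methoxymethyl member shows a reaction energy of -36.4 kcal/mol, the cyanomethyl member one of -37.8 kcal/mol: the cyanomethyl member is lower in reaction energy by 1.4 kcal/mol.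

Run the cyanomethyl member's reaction forwards and the methoxymethyl member's backwards, on paper: the energy of that exchange is the cyanomethyl member's reaction energy less the methoxymethyl member's.

On going from M06-2X/def2-TZVP to ωB97M-V/def2-TZVP the reaction energy of the methoxymethyl member shifts by +2.4 kcal/mol, the one of the cyanomethyl member by +1.9 kcal/mol; that takes the difference from -0.9 kcal/mol to -1.4 kcal/mol: a change of 0.5 kcal/mol.

From 253 reactions of this class 315 pairs were formed and counted: a reaction energy shifts by 1.2 kcal/mol in the median, a difference by 0.3 kcal/mol (sizes only); eight in ten differences change by 0.6 kcal/mol at most; for the 227 pairs that can be ranked at M06-2X/def2-TZVP, the ranking at ωB97M-V/def2-TZVP is the same in 211, reversed in none and too close to call in 16; this pair was itself counted.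

If the pair is a new one of this class, the difference at M06-2X/def2-TZVP is kept as the estimate at ωB97M-V/def2-TZVP, with 0.6 kcal/mol either way covering eight cases out of ten; the lower member stays the lower in 211 of 227 pairs that can be ranked; single reaction energies are shifted at least twice as much, 1.2 kcal/mol against 0.3 kcal/mol in the median; the 0.6 kcal/mol reflects how the differences scatter, not how accurate either level is.

Carried over unchanged, this pair's difference would be off by 0.5 kcal/mol, within the 0.6 kcal/mol allowed; and a ranking is possible at ωB97M-V/def2-TZVP (the cyanomethyl member lower) but not at M06-2X/def2-TZVP.

How often such an estimate holds was counted on some computed cases of the class; for further cases it may hold less often.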